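Start with who sits where. In `FC(F)(F)[N+:3](=[O:6])[O-:5]`, N3 carries the trifluoromethyl group and two oxygens: O6 is drawn double to N3, O5 is drawn single and holds the formal minus charge, and N3 holds the formal plus. In `CC(=O)[C:8]#[CH:7]`, the triple bond runs between C7 and C8. C7 is the open end of that bond, with one hydrogen on it. C8 carries the acetyl group, and the carbonyl carbon of that group stands right next to C8. No bond inside the acetyl group changes in this step, and none inside the trifluoromethyl group.

That gives two reacting ends on each side: O5 and O6, both bonded to N3, and C7 and C8, bonded to each other.

Now the product, `CC(=O)[C:8]1=[CH:7][O:6][N:3](C(F)(F)F)[O:5]1`. Walk round the ring: C8, C7, O6, N3, O5, back to C8. That is a ring of five atoms with one nitrogen, two oxygens and two carbons. N3 still bears the trifluoromethyl group, now with three single bonds and no formal charge. Both oxygens stay on N3. The acetyl group stays on C8, so the ring carbon with the acetyl group is the one bonded to O5, and C7, with its hydrogen, is the one bonded to O6.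

What has to happen at the bonds? Two new bonds form in the same step, O6-C7 and O5-C8. O6-N3 drops to a single bond. C7-C8 drops to a double bond and remains the one carbon-carbon bond of the ring. At the saddle point the reacting atoms form a ring of five atoms: N3, O5, C8, C7 and O6. How high does that saddle point lie?

Energies are electronic, at B3LYP-D3(BJ)/def2-SVP; the barrier is counted from the complex of the two partners; each number in a solvent rests on single points at the gas-phase geometries and is set against the gas phase; 0.5 kcal/mol or less counts as about the same. For this step the calculation finds a barrier of 24.4 kcal/mol in the gas phase. In the conductor-like model acetonitrile raises the barrier by 0.6 kcal/mol and toluene raises it by 0.3 kcal/mol: the second counts as about the same as in the gas phase. In SMD acetonitrile raises the barrier by 0.3 kcal/mol and toluene raises it by 0.2 kcal/mol: both count as about the same as in the gas phase. The conductor-like model and SMD lie within 0.5 kcal/mol of each other in the barrier, for each solvent. The charges are IAO charges.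

The labelled atoms are N3, O5 and O6 of the nitro group and C7 and C8 of the triple bond: at them O6-C7 and O5-C8 form, O6-N3 drops to a single bond, C7-C8 drops to a double bond, and N3-O5 is drawn single on both sides.

The labelled atoms bear 0.38 e less charge, whatever its sign, at the transition state than at the reactant end of the path. Of every 100 steps computed alike whose labelled atoms bear over 0.10 e less charge, signs aside, at the transition state, acetonitrile in the conductor-like model lowers the barrier in 31, leaves it about the same in 36 and raises it in 33: this step is one of the 33 with the higher barrier; in SMD acetonitrile leaves this step's barrier about the same.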